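Notes for later. Start at the reactant end of the path, with the structure as drawn, and keep the labels in view. The step: `CC(C)(C)[C-:5]([CH:7]=[CH2:6])[N+:1]#[C:9]C>>CC(C)(C)[C:5]1=[CH:7][CH2:6][C:9](C)=[N:1]1`. As drawn, from left to right, this step is a 1,5-electrocyclisation of a C-vinyl nitrile ylide.

Left side. C5 carries the formal negative charge and is bonded to the tert-butyl group, to N1 and to C7. C7 and C6 are the vinyl group, with C6 as its terminal methylene. N1 carries the formal positive charge and is triple-bonded to C9, and C9 holds a methyl group. Read along the chain and the atoms run C6, C7, C5, N1, C9, with C6 and C9 at the two ends.

Right side. The product is a five-membered ring with no formal charges. Its ring runs C5, C7, C6, C9, N1 and back to C5. The tert-butyl group stays on C5 and the methyl group stays on C9. C7 keeps its one hydrogen and C6 keeps its two.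

Now the bonds. C9-C6 is the new bond, and it closes the ring. C5-C7 rises to a double bond. C7-C6 drops to a single bond, and N1-C9 drops from a triple to a double bond. Still open: where the saddle point sits on the path, how high it is, and how far the bond change has come there.

Two conventions for everything that comes next. Unless something else is named, an energy here is an electronic energy at B3LYP-D3(BJ)/def2-SVP in the gas phase, and a barrier is counted from the minimum at the reactant end of the path. The bond orders are of Wiberg's kind, in the IAO basis.

The path runs in one stage. Take the pair C9 and C6 on the climb: at 26% of the stretch of the path in which the bonds change the electronic energy at B3LYP-D3(BJ)/def2-SVP in the gas phase is 11.6 kcal/mol above the minimum at the reactant end of the path, with C9-C6 at 2.51 Å (bond order 0.25).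

Where does the transition state lie? The transition state lies at 34% of the stretch of the path in which the bonds change. How high is that saddle point? The calculation finds a barrier in electronic energy above the minimum at the reactant end of the path at B3LYP-D3(BJ)/def2-SVP in the gas phase that comes to 12.1 kcal/mol. Beside it stands a barrier in electronic energy above the minimum at the reactant end of the path at ωB97M-V/def2-TZVP//B3LYP-D3(BJ)/def2-SVP in the gas phase that comes to 9.6 kcal/mol.

How far has the bond change come at the saddle point? Judged by how far the bond change has come at the transition state, 25% (under 40% early, over 60% late), the transition state is early; the per cent of the stretch says where it lies on the way, which is another measure.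

What do C9 and C6 look like past the saddle point? At 51% of the stretch of the path in which the bonds change the electronic energy at B3LYP-D3(BJ)/def2-SVP in the gas phase is 9.3 kcal/mol above the minimum at the reactant end of the path, with C9-C6 at 2.22 Å (bond order 0.52). At 51% of that stretch the path is not yet at its end: the energy there lies 54.3 kcal/mol above the minimum at the product end of the path. For the whole step, the calculation has a reaction energy of -45.0 kcal/mol in electronic energy between the minima at the two ends of the path at B3LYP-D3(BJ)/def2-SVP in the gas phase. On the same geometries the more reliable ωB97M-V/def2-TZVP gives this step a reaction energy of -53.7 kcal/mol.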